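Notes for later, groups on and next to the reacting atoms as drawn: `C[c:3]1[n:6][cH:7][cH:11][n:1][n:9]1.C[C:8](C1CC1)=[CH2:5]>>C[C@:3]12[N:6]=[CH:7][C@H:11]([N:1]=[N:9]1)[CH2:5][C@@:8]2(C)C1CC1`.

The step drawn here, read from left to right, is a Diels-Alder reaction of an azine with an alkene.

The azine, `C[c:3]1[n:6][cH:7][cH:11][n:1][n:9]1`, is a six-membered ring of three nitrogens and three carbons. Going round it: C3, N6, C7, C11, N1, N9, and back to C3. C3 carries a methyl group and has a nitrogen on each side, N6 and N9. C11 carries one hydrogen and has N1 on one side and C7 on the other. C7 also carries one hydrogen. C3 and C11 stand opposite each other in the ring, with two ring atoms between them on either path: N6 and C7 on one, N9 and N1 on the other.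

The alkene, `[CH2:5]=[C:8](C)C1CC1`, has two different ends. C5 is a methylene end with two hydrogens. C8 carries a methyl group and a cyclopropyl group, and no hydrogen.

Two bonds form. C3-C8 forms between the ring carbon with the methyl group and the alkene carbon with its two substituents. C11-C5 forms between the ring carbon with the hydrogen and the methylene end. C8-C5 drops to a single bond. In the azine ring, C3-N9 drops to a single bond, C3-N6 drops to a single bond, N1-C11 drops to a single bond and C7-C11 drops to a single bond. N9-N1 rises to a double bond, and N6-C7 rises to a double bond.

The product, `C[C@@:3]12[N:6]=[CH:7][C@@H:11]([CH2:5][C@@:8]1(C)C1CC1)[N:1]=[N:9]2`, is a bicycle with C3 and C11 as bridgeheads, joined by three bridges of two atoms each. C8 is now a quaternary carbon that still carries its methyl and cyclopropyl groups, and C5 is a ring methylene.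

Counted from the separated molecules; in this class two molecules meet at the saddle point; all at B3LYP-D3(BJ)/def2-SVP in the gas phase, the geometries and harmonic frequencies too.

Zero-point energy is what a molecule's vibrations keep at absolute zero; a barrier takes in its change from starting point to saddle point.

The barrier goes from 18.4 kcal/mol in electronic energy to 20.0 kcal/mol with zero-point energy: by +1.6 kcal/mol.

223 reactions counted for the class: a median correction of +1.8 kcal/mol, four in five between +1.5 kcal/mol and +2.1 kcal/mol.

Adding 1.8 kcal/mol to the electronic barrier of each of these reactions gave the one with zero-point energy to within 0.3 kcal/mol in at least four cases in five: the margin to keep.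

Here: 18.4 kcal/mol plus 1.8 kcal/mol makes 20.2 kcal/mol, against 20.0 kcal/mol computed: 0.2 kcal/mol apart, inside the margin.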